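Bonds to track in `C[N+:6](C)([C@@H:3](c1ccoc1)[CH:8]=[CH2:5])[O-:2]>>C[N:6](C)[O:2][CH2:5]/[CH:8]=[CH:3]\c1ccoc1`: C5-O2 forms and C3-N6 breaks. As drawn, from left to right, this step is a [2,3]-Meisenheimer rearrangement of an allylic amine oxide. Reading the drawing: N6 carries two methyl groups, a formal plus charge and O2, which has a formal minus charge. N6 is also tied to C3, and C3 holds the furan ring and C8. C8 is doubly bonded to the end carbon C5. In the product O2 is bonded to C5, and both N6 and O2 are neutral. C5-C8 drops to a single bond and C8-C3 rises to a double bond.

Note to self: one saddle point, several correct numbers that all go by the name of the barrier. How high is it for this shift of bonds? How much does the figure depend on the level of theory? Does a continuum solvent move it, and in which direction?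

Baseline for these notes: the level is ωB97M-V/def2-TZVP//B3LYP-D3(BJ)/def2-SVP in the gas phase, the energies are given in electronic energy and a barrier is counted from the reactant at its lowest located minimum, unless something else is named. The calculation finds a barrier that comes to 23.4 kcal/mol above the reactant at its lowest located minimum, in electronic energy at ωB97M-V/def2-TZVP//B3LYP-D3(BJ)/def2-SVP in the gas phase for this step.

Now the same structures with other levels laid over them. Side by side, the barrier in electronic energy above the reactant at its lowest located minimum in the gas phase, always with the saddle point and the minima on both sides as optimised at B3LYP-D3(BJ)/def2-SVP, comes to 10.5 kcal/mol at B3LYP-D3(BJ)/def2-SVP, 12.5 kcal/mol at B3LYP-D3(BJ)/6-31G(d), 23.7 kcal/mol at M06-2X/6-311+G(d,p), 20.1 kcal/mol at ωB97X-D/def2-TZVP and 23.4 kcal/mol at ωB97M-V/def2-TZVP.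

Each of these can also be read as a shift from the level that made the geometries. Taking them in turn: from B3LYP-D3(BJ)/def2-SVP to B3LYP-D3(BJ)/6-31G(d)//B3LYP-D3(BJ)/def2-SVP the barrier, counted from the reactant at its lowest located minimum, rises by 2.0 kcal/mol; both barriers are in electronic energy in the gas phase. Next one: from B3LYP-D3(BJ)/def2-SVP to M06-2X/6-311+G(d,p)//B3LYP-D3(BJ)/def2-SVP the barrier, counted from the reactant at its lowest located minimum, rises by 13.2 kcal/mol; both barriers are in electronic energy in the gas phase. The last of the three: from B3LYP-D3(BJ)/def2-SVP to ωB97X-D/def2-TZVP//B3LYP-D3(BJ)/def2-SVP the barrier, counted from the reactant at its lowest located minimum, rises by 9.6 kcal/mol; both barriers are in electronic energy in the gas phase.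

Continuum solvent comes at the end, with two solvents and two models each. The barrier, counted from the reactant at its lowest located minimum, rises by 2.9 kcal/mol on the way from the gas phase into a conductor-like polarizable continuum model of acetonitrile, at B3LYP-D3(BJ)/def2-SVP, in electronic energy. Second model, same solvent: the barrier, counted from the reactant at its lowest located minimum, rises by 1.7 kcal/mol on the way from the gas phase into the SMD (solvation model based on density) continuum model of acetonitrile, at B3LYP-D3(BJ)/def2-SVP, in electronic energy. Then the other solvent: the barrier, counted from the reactant at its lowest located minimum, rises by 1.5 kcal/mol on the way from the gas phase into a conductor-like polarizable continuum model of toluene, at B3LYP-D3(BJ)/def2-SVP, in electronic energy. With its second model, the barrier, counted from the reactant at its lowest located minimum, moves by 0.5 kcal/mol on the way from the gas phase into the SMD (solvation model based on density) continuum model of toluene, at B3LYP-D3(BJ)/def2-SVP, in electronic energy: the two values count as about the same.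

Where does the step end up? The step has a -19.4 kcal/mol reaction energy between the minima at the two ends of the path, in electronic energy at B3LYP-D3(BJ)/def2-SVP in the gas phase. The path has a -15.7 kcal/mol reaction energy between the minima at the two ends of the path, in electronic energy at ωB97M-V/def2-TZVP//B3LYP-D3(BJ)/def2-SVP in the gas phase.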